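Which bonds have to be made and broken in `C/[N:5]=[C:2](\C(F)(F)F)[O:3][c:4]1ccc(C=O)cc1>>C[N:5]([C:2](C(F)(F)F)=[O:3])[c:4]1ccc(C=O)cc1`, and how does the barrier of this step depend on the way it is calculated?

The bond to be made is C4-N5, and the bond to be broken is C4-O3. The step drawn here, read from left to right, is a Chapman rearrangement.

Start with the reactant, an aryl imidate. Its carbon C2 has three partners: a double bond to N5, a single bond to O3, and a trifluoromethyl group. N5 carries a methyl group as its second substituent. O3 links C2 to C4, and C4 is one of the six carbons of a benzene ring. That ring has one further substituent, a formyl group, on the carbon opposite C4. The reacting atoms thus make up a chain that runs N5, C2, O3, C4, with C2 and O3 lying between the two atoms that have to become bonded.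

Now follow the chain through the step. The aryl group leaves O3 and arrives on N5, and C4 stays in its ring with a nitrogen as its new partner. The two bonds at C2 change their order in the same step: O3-C2 rises to a double bond, and C2-N5 drops to a single bond. The methyl, trifluoromethyl and formyl groups all stay on the atoms that carried them in the reactant.

The product is a tertiary amide. N5 now bears three carbons: the methyl carbon, C2 and C4. O3 is now a carbonyl oxygen on C2.

On geometries from B3LYP-D3(BJ)/def2-SVP throughout: electronic energies in the gas phase, with barriers from the reactant at its lowest located minimum. This step's barrier reads 41.2 kcal/mol at B3LYP-D3(BJ)/def2-SVP and 39.7 kcal/mol at B3LYP-D3(BJ)/def2-TZVP, a move by -1.5 kcal/mol. That move has a median of -0.5 kcal/mol in its class (102 steps computed alike) and runs from -1.8 kcal/mol to +0.1 kcal/mol in eight of ten: this step lies inside that span. Between B3LYP-D3(BJ)/def2-SVP and B3LYP-D3(BJ)/def2-TZVP the class's median move is small, -0.5 kcal/mol: on a next step of this class computed alike it is the allowance that counts: 1.3 kcal/mol around the barrier at B3LYP-D3(BJ)/def2-SVP with the median added, as in eight of ten or more of these steps. For this step the sum is 40.7 kcal/mol and the barrier at B3LYP-D3(BJ)/def2-TZVP 39.7 kcal/mol: 1.0 kcal/mol apart, within the allowance.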